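Here is the step on the board, `[CH:6]#[N+:7][NH-:5].CCC/[CH:3]=[CH:8]/C>>CCC[C@@H:3]1[CH:6]=[N:7][NH:5][C@H:8]1C`, and we read the bonds off it: C6-C3 forms, N5-C8 forms, and C3-C8 drops to a single bond. C6-N7 is drawn triple on the left and double on the right. The atoms C3, C6, N7, N5 and C8 make up the new ring of five in the drawn product.

As drawn, from left to right, this step is a 1,3-dipolar cycloaddition of a nitrile imine to an alkene.

How high is the saddle point between these two molecules? Which number do we mean when we say "the barrier", and from which zero do we count it? Before we write a number on the board, we agree on the setting, unless another is named: electronic energy, ωB97M-V/def2-TZVP//B3LYP-D3(BJ)/def2-SVP, the gas phase, with a barrier measured from the separated molecules.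

The calculation finds a barrier that comes to 9.9 kcal/mol above the separated molecules, in electronic energy at ωB97M-V/def2-TZVP//B3LYP-D3(BJ)/def2-SVP in the gas phase. Now we go along the kinds of energy, one at a time. Zero-point energy enters with a barrier that comes to 11.1 kcal/mol above the separated molecules, in electronic energy with zero-point energy at ωB97M-V/def2-TZVP//B3LYP-D3(BJ)/def2-SVP in the gas phase. Enthalpy comes next, with a barrier that comes to 10.6 kcal/mol above the separated molecules, in enthalpy at ωB97M-V/def2-TZVP//B3LYP-D3(BJ)/def2-SVP in the gas phase.

The next quantity is the one that enters the rate constant of transition state theory: the difference between the saddle point and the state we start from, once heat and thermal motion at the given temperature are counted in. The harmonic treatment brings a barrier that comes to 22.4 kcal/mol above the separated molecules, in free energy (harmonic, 1 atm) at ωB97M-V/def2-TZVP//B3LYP-D3(BJ)/def2-SVP in the gas phase. The treatment of low modes is our next column, with a barrier that comes to 22.9 kcal/mol above the separated molecules, in free energy (low modes after Grimme, 1 atm) at ωB97M-V/def2-TZVP//B3LYP-D3(BJ)/def2-SVP in the gas phase. The standard state is the last column, with a barrier that comes to 21.0 kcal/mol above the separated molecules, in free energy (low modes after Grimme, 1 M) at ωB97M-V/def2-TZVP//B3LYP-D3(BJ)/def2-SVP in the gas phase. Its harmonic partner on the board is a barrier that comes to 20.5 kcal/mol above the separated molecules, in free energy (harmonic, 1 M) at ωB97M-V/def2-TZVP//B3LYP-D3(BJ)/def2-SVP in the gas phase.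

All of these start from the separated molecules. The two partners can also form a complex, and that minimum at the reactant end of the path is a zero of its own. From there we have a barrier that comes to 12.8 kcal/mol above the complex of the two partners, in electronic energy at ωB97M-V/def2-TZVP//B3LYP-D3(BJ)/def2-SVP in the gas phase. The low-mode free energy from that complex comes out as a barrier that comes to 15.3 kcal/mol above the complex of the two partners, in free energy (low modes after Grimme, 1 atm) at ωB97M-V/def2-TZVP//B3LYP-D3(BJ)/def2-SVP in the gas phase.

How far apart do the two zeros lie? Counted from the complex of the two partners the barrier in electronic energy at B3LYP-D3(BJ)/def2-SVP in the gas phase is 4.0 kcal/mol higher than counted from the separated molecules. Keep basis-set superposition in mind: with a double-zeta basis, partners that sit close use each other's basis functions, so the complex and the saddle point both come out a few kcal/mol too low relative to the separated molecules.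

Where does the step lead? The path ends with a reaction energy of -64.9 kcal/mol between the minima at the two ends of the path, in electronic energy at ωB97M-V/def2-TZVP//B3LYP-D3(BJ)/def2-SVP in the gas phase. The same path also carries a reaction energy of -58.1 kcal/mol between the minima at the two ends of the path, in electronic energy at B3LYP-D3(BJ)/def2-SVP in the gas phase.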